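`C[C@@H:3]1[C:8](C(=O)C(F)(F)F)=[CH:7][CH2:4][S:1]1(=O)=O`

At the reactant end of the path lies a five-membered ring that holds one sulfur atom and four carbon atoms. The sulfur atom, S1, carries two oxygen atoms and is bonded to C3 and to C4. C3 bears a methyl group and one hydrogen. C4 is a methylene carbon. Between them along the ring stand C8 and C7, joined by the ring's double bond; C7 bears one hydrogen, and C8 bears a carbonyl group that ends in a trifluoromethyl group.

The step runs `C[C@@H:3]1[C:8](C(=O)C(F)(F)F)=[CH:7][CH2:4][S:1]1(=O)=O>>C/[CH:3]=[C:8](\C(=O)C(F)(F)F)[CH:7]=[CH2:4].O=[S:1]=O`. As drawn, from left to right, this step is a cheletropic loss of sulfur dioxide from a 3-sulfolene to a diene.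

The drawing names the bonds that change. Two bonds break, C3-S1 and C4-S1, and S1 goes off with its two oxygen atoms as sulfur dioxide. C3-C8 rises to a double bond, C7-C4 rises to a double bond, and C8-C7 drops to a single bond. What is left is an open chain of C3, C8, C7 and C4, with the methyl group still on C3 and the carbonyl group still on C8. The drawing shows the two ends and leaves the way between them open.

From here on the path is followed with energies and bond orders. Barriers are counted from the minimum at the reactant end of the path; unless something else is named they are given in electronic energy, in the gas phase, at B3LYP-D3(BJ)/def2-SVP. Charges are IAO charges and bond orders are Wiberg bond orders in the IAO basis.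

The two bonds to watch are those to sulfur, C3-S1 and C4-S1. Along the path, 2% into the stretch of the path in which the bonds change, the electronic energy at B3LYP-D3(BJ)/def2-SVP in the gas phase stands at 6.8 kcal/mol above the minimum at the reactant end of the path; C3-S1 is 1.89 Å long (bond order 0.69), C4-S1 is 1.87 Å long (0.70).

How many stages does the way from the ring to the open chain and sulfur dioxide have? The path has a single stage.

Where on that path does the transition state lie? The transition state lies at 51% of the stretch of the path in which the bonds change. Judged by how far the bond changes have come, the transition state is central.

And the two bonds to sulfur: where along the stretch does each reach the midpoint of its change? C3-S1 is half changed at 50% of the stretch of the path in which the bonds change. C4-S1 is half changed at 42% of that stretch.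

How high is the climb to the transition state? The calculation gives a 21.1 kcal/mol barrier in electronic energy above the minimum at the reactant end of the path at B3LYP-D3(BJ)/def2-SVP in the gas phase. Right beside it stands a 35.0 kcal/mol barrier in electronic energy above the minimum at the reactant end of the path at ωB97M-V/def2-TZVP//B3LYP-D3(BJ)/def2-SVP in the gas phase.

Now look again at the ring atoms around sulfur, this time at the top of the climb, with C3-S1 and C4-S1 in view. There, 51% into the stretch of the path in which the bonds change, the electronic energy at B3LYP-D3(BJ)/def2-SVP in the gas phase stands at 21.1 kcal/mol above the minimum at the reactant end of the path; C3-S1 is 2.28 Å long (bond order 0.35), C4-S1 is 2.41 Å long (0.28).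

At 51% of that stretch the path is not yet at its end: the energy there lies 18.5 kcal/mol above the minimum at the product end of the path. Computed for the whole step is a reaction energy of 2.6 kcal/mol in electronic energy between the minima at the two ends of the path at B3LYP-D3(BJ)/def2-SVP in the gas phase. Oxidised sulfur needs a larger basis than def2-SVP. This step's reaction energy is better taken from ωB97M-V/def2-TZVP, which on the same geometries gives +15.6 kcal/mol.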